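`n1coc(c1)-c1ccc([NH:1][C:5]([C:2]([N:3]([c:4]2[cH:7]cccc2)[CH3:6])=[O:8])=O)cc1OC`

A: The moving part is C2-N3, which joins the carbonyl carbon C2 to N3, and N3 also carries the methyl carbon C6 and a phenyl ring through C4.

B: Here is the whole molecule, with C2 bonded to a second carbonyl carbon, C5, and C5 bonded to N1, whose benzene ring bears a methoxy group and an oxazole ring: `n1coc(c1)-c1ccc([NH:1][C:5]([C:2]([N:3]([c:4]2[cH:7]cccc2)[CH3:6])=[O:8])=O)cc1OC`

A: What kind of motion is this?

B: The motion is a rotation around the carbon-nitrogen bond of an N-aryl amide.

A: Where do the structures and numbers come from?

B: OrbMol v2 (a neural network potential) yielded both energies and geometries.

A: Before we open the results, how did the blind forecaster reason?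

B: The forecaster began with the amide bond C2-N3 and traced the barrier to the lost donation of the nitrogen lone pair into the carbonyl at C2. It reasoned that the aryl ring on N3 competed for that lone pair and lowered the barrier, while the neighbouring carbonyl at C5 made C2 hungrier and raised it somewhat, and that the adjacent carbonyls could twist apart at the saddle point to relieve crowding. For a lone molecule in the gas phase, it settled on a moderate barrier. For the end points, it recalled that tertiary anilides usually keep the methyl beside the carbonyl oxygen, with the twisted ring pointing away. It judged that the start suffered from the ring's electron cloud facing the oxygen lone pairs, and that the end escaped this but pushed the ring towards the C5 amide group, a crowding eased by twisting about C2-C5. It therefore placed the end below the start, by a margin trimmed by that crowding. At the transition state, it expected the lost conjugation to stretch C2-N3.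

A: What did the calculation find for the turn itself?

B: Before the turn C4 stands on the side of O8, and after the turn C6 does. The measure is gas-phase electronic energy, from the first minimum. The path climbs over a 13.8 kcal/mol barrier. The path began from one initial conformer. The forecast of 13.0 kcal/mol for the barrier turned out 0.8 kcal/mol too low.

A: How do the end points compare?

B: Counted from the start, the final form is 1.5 kcal/mol lower. That leaves 15.3 kcal/mol for the reverse step. On end minus start the forecaster gave -2.0 kcal/mol, which is 0.5 kcal/mol too low.

A: What happens to the bonds at the moving part?

B: C2-N3 passes from 1.35 Å before the turn to 1.42 Å at the saddle point and to 1.35 Å after the turn. On the axis at the transition state the forecaster named 1.44 Å, which is 0.02 Å too long. C2-O8 moves from 1.22 Å through 1.20 Å in the transition structure to 1.22 Å.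

A: How does the geometry at N3 change?

B: The sum of the three bond angles at N3 is 360° before the turn, about 350° in the transition structure and 358° after the turn. The dihedral angle O8-C2-N3-C6 reads 114° at the transition state, against about 175° before the turn and about 0° after the turn. At the saddle point the torsion angle O8-C2-N3-C4 comes to -104°; it is about -5° before the turn and about 160° after the turn. At the saddle point C4 and C6 straddle the carbonyl plane and lean away from O8.

A: Do the neighbouring groups take part?

B: The group joined through N3-C4 turns as well. At the transition state the twist about N3-C4 (zero when flat) comes to about 35°; it is about 60° before the turn and about 60° after the turn. The twist about C5-C2 (zero when flat) reads about 0° at the transition state, against about 10° before the turn and about 15° after the turn. The forecaster's guess that the adjacent carbonyls could twist apart at the saddle point did not hold on this path.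

A: What reference stands behind these energies?

B: The potential mimics ωB97M-V with def2-TZVPD.

A: What lies outside this path?

B: Just one of the two paths over the top was computed.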